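`CC(=O)[N-:9]/[N+:6](C)=[N:1]/C1CC1.Br[C:3]#[CH:2]`

N1-C2 and N9-C3 are the two bonds to be made in `CC(=O)[N-:9]/[N+:6](C)=[N:1]/C1CC1.Br[C:3]#[CH:2]>>CC(=O)[N:9]1[N:6](C)[N:1](C2CC2)[CH:2]=[C:3]1Br`. No bond comes apart as drawn. N1-N6 drops to a single bond, and C2-C3 is drawn triple on the left and double on the right. In the azimine, N9 bears the acetyl group and the formal negative charge, N6 the methyl group and the formal positive charge, and N1 the cyclopropyl group. In the alkyne, C3 carries the bromine and C2 a hydrogen. The product carries a five-membered ring of three nitrogens and two carbons.

The step drawn here, read from left to right, is a 1,3-dipolar cycloaddition of an azimine to an alkyne.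

What height does the saddle point of this step have? How far does that figure move from one kind of energy to the next, and from one level of theory to the next?

Unless something else is named, an energy here is an electronic energy at ωB97M-V/def2-TZVP on geometries from B3LYP-D3(BJ)/def2-SVP in the gas phase, and a barrier is counted from the separated molecules. On that footing, the calculation gives a barrier in electronic energy above the separated molecules at ωB97M-V/def2-TZVP//B3LYP-D3(BJ)/def2-SVP in the gas phase that comes to 14.9 kcal/mol.

Zero-point energy comes in next, and the computed step has a barrier in electronic energy with zero-point energy above the separated molecules at ωB97M-V/def2-TZVP//B3LYP-D3(BJ)/def2-SVP in the gas phase that comes to 15.9 kcal/mol. Enthalpy brings a barrier in enthalpy above the separated molecules at ωB97M-V/def2-TZVP//B3LYP-D3(BJ)/def2-SVP in the gas phase that comes to 15.2 kcal/mol. The free-energy counterpart is a barrier in free energy (harmonic, 1 atm) above the separated molecules at ωB97M-V/def2-TZVP//B3LYP-D3(BJ)/def2-SVP in the gas phase that comes to 28.6 kcal/mol.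

The treatment of low modes after Grimme gives each vibration an entropy between that of a harmonic oscillator and that of a free rotor, closer to the rotor the softer the vibration, while zero-point energy and enthalpy stay harmonic. The step then shows a barrier in free energy (low modes after Grimme, 1 atm) above the separated molecules at ωB97M-V/def2-TZVP//B3LYP-D3(BJ)/def2-SVP in the gas phase that comes to 28.2 kcal/mol.

The standard state is the remaining choice among the kinds of energy. Its change yields a barrier in free energy (harmonic, 1 M) above the separated molecules at ωB97M-V/def2-TZVP//B3LYP-D3(BJ)/def2-SVP in the gas phase that comes to 26.7 kcal/mol. The partner under the low-mode treatment is a barrier in free energy (low modes after Grimme, 1 M) above the separated molecules at ωB97M-V/def2-TZVP//B3LYP-D3(BJ)/def2-SVP in the gas phase that comes to 26.3 kcal/mol.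

The structures now stay fixed while the method changes. On the geometries optimised at B3LYP-D3(BJ)/def2-SVP, the saddle point's and those of the minima on both sides, the barrier in electronic energy above the separated molecules in the gas phase comes to 8.2 kcal/mol at B3LYP-D3(BJ)/def2-SVP, 7.8 kcal/mol at B3LYP-D3(BJ)/6-31G(d), 11.8 kcal/mol at PBE0-D3(BJ)/def2-TZVP and 14.9 kcal/mol at ωB97M-V/def2-TZVP. Set against the level of the geometries, one basis and functional pairing stays close: in electronic energy in the gas phase, the change from B3LYP-D3(BJ)/def2-SVP to B3LYP-D3(BJ)/6-31G(d)//B3LYP-D3(BJ)/def2-SVP moves the barrier, counted from the separated molecules, by 0.4 kcal/mol, which counts as about the same. The other comparison runs as follows in the calculation: in electronic energy in the gas phase, the change from B3LYP-D3(BJ)/def2-SVP to PBE0-D3(BJ)/def2-TZVP//B3LYP-D3(BJ)/def2-SVP raises the barrier, counted from the separated molecules, by 3.6 kcal/mol.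

Continuum solvent enters last, with two models for each of two solvents. The calculation finds that going from the gas phase to a conductor-like polarizable continuum model of acetonitrile at B3LYP-D3(BJ)/def2-SVP, in electronic energy, raises the barrier, counted from the separated molecules, by 3.7 kcal/mol. With the second polar treatment, going from the gas phase to the SMD (solvation model based on density) continuum model of acetonitrile at B3LYP-D3(BJ)/def2-SVP, in electronic energy, raises the barrier, counted from the separated molecules, by 2.6 kcal/mol. For the other solvent, going from the gas phase to a conductor-like polarizable continuum model of toluene at B3LYP-D3(BJ)/def2-SVP, in electronic energy, raises the barrier, counted from the separated molecules, by 2.1 kcal/mol. Its partner completes the series: going from the gas phase to the SMD (solvation model based on density) continuum model of toluene at B3LYP-D3(BJ)/def2-SVP, in electronic energy, moves the barrier, counted from the separated molecules, by 1.0 kcal/mol, which counts as about the same.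

The step ends with a -57.6 kcal/mol reaction energy in electronic energy between the minima at the two ends of the path at B3LYP-D3(BJ)/def2-SVP in the gas phase. The path closes with a -57.7 kcal/mol reaction energy in electronic energy between the minima at the two ends of the path at ωB97M-V/def2-TZVP//B3LYP-D3(BJ)/def2-SVP in the gas phase.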